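`C[Si](C)(C)C[C:9](=O)[O:1]/[CH:2]=[CH:4]\[CH:5]=[N:3]\C>>C[Si](C)(C)C[C:9](=O)[N:3](C)/[CH:5]=[CH:4]\[CH:2]=[O:1]`

`C/[N:3]=[CH:5]/[CH:4]=[CH:2]\[O:1][C:9](=O)c1cccc([N+](=O)[O-])c1>>C[N:3](/[CH:5]=[CH:4]\[CH:2]=[O:1])[C:9](=O)c1cccc([N+](=O)[O-])c1`

Each of the two reactions drawn here, read from left to right, is a 1,5-shift of an acyl group from oxygen to nitrogen.

The single change between the two structures is the group on C9: a (trimethylsilyl)methyl group in the (trimethylsilyl)methyl member, a 3-nitrophenyl group in the 3-nitrophenyl member. Everything else is drawn alike. Each reactant is an ester with an open chain on its oxygen. C9 is the carbonyl carbon, and its single-bonded oxygen O1 sits on C2. C2 is double-bonded to C4, C4 is joined to C5, and C5 is double-bonded to N3, an imine nitrogen carrying a methyl group.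

In both reactions N3-C9 forms and O1-C9 breaks. Along the chain, C4-C2 drops to a single bond, C5-C4 rises to a double bond, N3-C5 drops to a single bond and C2-O1 rises to a double bond.

The changed group sits directly on C9, the atom that takes the new bond to N3 and gives up its bond to O1. In the (trimethylsilyl)methyl member a methylene carbon joins C9 and carries a silicon with three methyl groups. In the 3-nitrophenyl member a carbon of a benzene ring joins C9, and the nitro group stands on the ring two ring bonds away from that carbon.

Each product is an amide: N3 carries its methyl group, C9 with its carbonyl oxygen, and C5. At the other end of the chain, C2 and O1 make up an aldehyde.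

The numbers compared are barriers at B3LYP-D3(BJ)/def2-SVP in the gas phase; the geometries come from B3LYP-D3(BJ)/def2-SVP for both kinds of energy, the harmonic frequencies from the same level; gaps of 1.0 kcal/mol or less are left uncalled; a barrier means, for both members, the height above the reactant at its lowest located minimum; a zero-point-corrected energy holds the electronic energy and the zero-point energy of the harmonic vibrations.

In electronic energy the calculation gives 13.7 kcal/mol for the (trimethylsilyl)methyl member and 11.5 kcal/mol for the 3-nitrophenyl member; between the two lies a gap of 2.2 kcal/mol, the 3-nitrophenyl member being the lower.

The (trimethylsilyl)methyl member's barrier stands at 13.4 kcal/mol and the 3-nitrophenyl member's at 11.2 kcal/mol in the zero-point-corrected energy: the 3-nitrophenyl member has the lower one, by 2.2 kcal/mol.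

From electronic energy to the zero-point-corrected energy the (trimethylsilyl)methyl member's barrier moves by -0.3 kcal/mol and the 3-nitrophenyl member's by -0.3 kcal/mol; the gap, the 3-nitrophenyl member's barrier less the (trimethylsilyl)methyl member's, stays at -2.2 kcal/mol: no move, to the tenth.

Among 171 counted pairs that 150 reactions of the class form, the same change of the kind of energy moves a barrier by 0.2 kcal/mol in the median and a pair's gap by 0.1 kcal/mol, sizes without sign; eight of ten gaps move by 0.3 kcal/mol or less; of the 104 pairs whose gap is called in electronic energy, the order is kept in the zero-point-corrected energy by 100, turned round by none and too close to call for 4; this pair is one of those counted.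

When a further pair of the class is taken up, the estimate of the gap in the zero-point-corrected energy is the gap in electronic energy, to within 0.3 kcal/mol in eight cases of ten; against a gap's 0.1 kcal/mol, a barrier's own median move is 0.2 kcal/mol: twice as much or more; none of these numbers says how accurate the harmonic treatment is.

For this pair the gap's move is 0.0 kcal/mol: within the 0.3 kcal/mol of eight in ten; and the order stands: the lower barrier is the 3-nitrophenyl member's in electronic energy and in the zero-point-corrected energy.

How often such an estimate holds was counted on some computed cases of the class; for further cases it may hold less often.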